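The question: which bonds change in the reaction `COC(=O)Oc1cccc[c:4]1[O:1][C:9](SC)=[S:5]>>COC(=O)Oc1cccc[c:4]1[S:5][C:9](SC)=[O:1]`, and what does the path from left to right cost in energy?

The left-hand structure carries a benzene ring with two oxygen substituents on neighbouring ring carbons. One of these ring carbons holds the methoxycarbonyloxy group, a carbonyl carbon with a methoxy unit on it, and this group is drawn alike on both sides. The other ring carbon is C4. On the left, C4 bears O1, and O1 is joined to C9. C9 is the carbon of the thiono unit: it holds a methylthio group by a single bond and S5 by a double bond. On the right, C4 bears S5, S5 is joined to C9, and C9 holds the methylthio group and a double bond to O1. C9 thus keeps the same three neighbours on both sides: O1, S5 and the sulfur of the methylthio group. What differs there is which of O1 and S5 holds the double bond. C4 is the one ring atom whose neighbours differ between the two sides. The step drawn here, read from left to right, is a 1,3 shift of an aryl group from oxygen to sulfur in O-aryl thiono compounds.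

Two bonds at C4 are at stake: C4-S5 forms and C4-O1 breaks. On the thiono unit, O1-C9 rises to a double bond and C9-S5 drops to a single bond. The methylthio group stays on C9 in both structures.

Here the level is B3LYP-D3(BJ)/def2-SVP in the gas phase, the energies are given in electronic energy and a barrier is counted from the minimum at the reactant end of the path, unless something else is named. By bond order is meant the Wiberg bond order in the IAO basis, by charge the IAO charge.

Now to the path, and to C4 with its two bonds, C4-S5 and C4-O1. The point at 3% of the stretch of the path in which the bonds change has an electronic energy at B3LYP-D3(BJ)/def2-SVP in the gas phase of 18.2 kcal/mol above the minimum at the reactant end of the path, with 2.60 Å for C4-S5 (bond order 0.07), 1.45 Å for C4-O1 (0.91).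

Where does the transition state lie? 50% of the stretch of the path in which the bonds change lies before the transition state. The two forming and breaking bonds have made 54% of their change in bond order at the transition state, on average: by that measure (under 40% early, over 60% late) it is central; where it lies on the way, in per cent of the stretch, is another measure.

How high is it? The calculation finds a barrier of 42.5 kcal/mol at B3LYP-D3(BJ)/def2-SVP in the gas phase, in electronic energy, above the minimum at the reactant end of the path. Beside it stands a barrier of 43.2 kcal/mol at ωB97M-V/def2-TZVP//B3LYP-D3(BJ)/def2-SVP in the gas phase, in electronic energy, above the minimum at the reactant end of the path. Along the path the bonds change in one stage.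

Back to C4 and its bonds to S5 and O1. The point at 98% of the stretch of the path in which the bonds change has an electronic energy at B3LYP-D3(BJ)/def2-SVP in the gas phase of 16.7 kcal/mol above the minimum at the reactant end of the path, with 1.98 Å for C4-S5 (bond order 0.94), 2.25 Å for C4-O1 (0.04). The point at 98% of that stretch is not the path's end: its energy stands 29.7 kcal/mol above the minimum at the product end of the path. The step has a -13.0 kcal/mol reaction energy at B3LYP-D3(BJ)/def2-SVP in the gas phase, in electronic energy, between the minima at the two ends of the path.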